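`CC(C)Sc1sc([C:2](C)=[O:6])c(-c2ccc(Cl)cc2)c1C#N.[IrH+:1]<-1<-2<-3<-4<-5([O:5]CC[NH:3]5C)<-[cH-]5[cH]4[cH]1[cH]3[cH]52`

On both sides of the step the thiophene ring keeps its isopropylsulfanyl, cyano and chlorophenyl groups, and iridium keeps its carbon ring and the chelate through O5 and N3, whose two ends are joined by a carbon chain. The step is drawn as `CC(C)Sc1sc([C:2](C)=[O:6])c(-c2ccc(Cl)cc2)c1C#N.[IrH+:1]<-1<-2<-3<-4<-5([O:5]CC[NH:3]5C)<-[cH-]5[cH]4[cH]1[cH]3[cH]52>>CC(C)Sc1sc([C@@H:2](C)[OH:6])c(-c2ccc(Cl)cc2)c1C#N.[Ir+:1]1<-2<-3<-4<-5([O:5]CC[N:3]1C)<-[cH]1[cH]2[cH]3[cH-]4[cH]51`

The step is the reduction of a carbonyl group by an iridium hydride and the amine bound beside it. Arrows mark atoms through which ligands lend electrons to the metal, and neighbouring carbons with arrows are held side-on as one unit. The origin of energies and geometries is OrbMol v2, which is a neural network potential. The ligands on Ir1 at the start include cyclopentadienyl and an amino alkoxide. Beside the ring, Ir1 carries O5, N3 and the hydride H1, while N3 carries H3 and a methyl group, and the ketone carbon C2 is bonded to O6, a methyl group and the thiophene. The charges drawn on the metal and on its ring cancel, and the complex is neutral. As drawn, C2-H1 and O6-H3 form, and Ir1-H1 and N3-H3 break. The two drawn molecules make up one complex at the start and at the end. The aromatic ring on C2 points away from the ring ligand of Ir1, and the opposite arrangement was not computed.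

The forecaster had the drawing, the kind of step, the method and a note on the starting form, but no number. The forecaster took the step as a concerted outer-sphere delivery, with iridium handing H1 to C2 as a hydride while H3 went from nitrogen to O6 as a proton, and with the ketone kept off the metal. It presumed a start in which H3 was already held to O6, with the attraction of that pair counting against the barrier. It judged H1 quite hydridic, given two strong donors on the metal, and took C2 to be made electrophilic by the cyano group and the electron-poor thiophene, with sulfur donation offsetting this slightly. It reasoned that both effects pointed to a lower barrier and an earlier saddle point. Against them it set the twisted chlorophenyl group crowding C2, the cost of charge separation in the gas phase, largely cancelled by the moving proton, and the strength of the bond from iridium to hydride. It settled on a modest barrier and a fairly early, hydride-led saddle point, with the proton lagging slightly or moving nearly in step.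

OrbMol v2 was fitted to ωB97M-V/def2-TZVPD; a small network taught at this level on like steps corrected the electronic energies. The electronic energies contain no zero-point energy, while a hydrogen moves in this step. Counting starts at the starting minimum, in gas-phase electronic energy. The step demands a climb of 18.8 kcal/mol to the saddle point. The barrier starts from one conformer and arrangement of the partners, and a lower one is not ruled out. For the barrier the guess came to 9.0 kcal/mol, 9.8 kcal/mol too low. The end lies at 0.7 kcal/mol against the start, which counts as level. After the step, N3 is bonded to Ir1, its methyl group and the carbon chain, and C2 carries the former H1, O6, a methyl group and the thiophene.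

At the saddle point the hydride lies nearer to carbon than to the metal but still bridges both, and the proton is on the move. C2-H1 goes from 1.19 Å in the transition structure to 1.10 Å after the step, and the guess for C2-H1 at the saddle point, 1.60 Å, ended up 0.41 Å too long. Ir1-H1 goes from 1.58 Å before the step to 1.95 Å at the transition state, and the forecast of 1.71 Å for Ir1-H1 at the saddle proved 0.24 Å too short. N3-H3 passes from 1.02 Å before the step to 1.16 Å at the transition state, and O6-H3 is 0.98 Å after the step. O6-C2 is 1.22 Å before the step, 1.34 Å at the saddle point and 1.42 Å after the step. Within the chelate, at the transition state Ir1-N3 is 2.09 Å; it is 2.14 Å before the step and 1.94 Å after the step. Ir1-O5 passes from 2.06 Å through 1.99 Å at the saddle to 1.97 Å. At the saddle point the angle N3-H3-O6 comes to 170°. The saddle-point length of O6-H3 is left out, as the method fixes it less well.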